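What could a forecaster know with the drawings alone? It could see the two reacting structures and which bonds change, and it could see no computed number. The reaction as drawn is `O(C(Cc1cc([c:5]([cH:1][cH:7]1)O)O)=O)Cc1ccc(-c2nc3ccccc3o2)cc1.F[C:2](F)F>>c1cc(-c2oc3ccccc3n2)ccc1COC(CC1=CC(=[C:5]([C@@H:1]([CH:7]1)[C:2](F)(F)F)O)O)=O`. The step is an attack of a small carbon radical at a carbon of a six-membered aromatic ring.

Start with what the drawing settles. In the substrate, C1 bears a hydrogen and sits between C7 and C5 in the ring. C5 carries a hydroxyl group, and a second hydroxyl group stands on the neighbouring ring carbon. C1-C2 forms and no bond breaks. C7-C1 and C1-C5 each drop to a single bond in the product as drawn. The drawing leaves two questions open: how large is the barrier, and how long is C1-C2 in the transition state?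

The forecaster reasoned that the new bond should more than repay what the ring gives up. It judged the trifluoromethyl radical to be strongly electrophilic. It expected the two hydroxyl groups to favour charge transfer from the ring to the radical. The forecaster concluded that the electronic barrier should be slight. It reasoned that two molecules combining into one would lose entropy, and that this loss would add to a free energy barrier. The forecaster pictured an early transition state. It expected C1-C2 to stay long there, well beyond the finished bond.

Any energy needs its setting stated before it means anything. Gas-phase free energy (1 atm, 298 K, low modes after Grimme) is meant, counted from the separated molecules. Both energies and geometries were produced by OrbMol v2 (a neural network potential).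

How do the two sides compare? The balance comes to a -8.6 kcal/mol reaction energy, between the separated, relaxed molecules of the two sides. And what does the saddle point cost? The calculation yields a barrier of 17.3 kcal/mol. The blind guess of 10.0 kcal/mol for the barrier came out 7.3 kcal/mol too low. The path began from one initial conformer.

Next, the geometry, beginning with the ring around C1. The reactant has C7-C1 measuring 1.39 Å at the reactant end of the path and a C1-C5 distance of 1.38 Å at the path's start. The saddle point shows C7-C1 at 1.42 Å in the transition state and a C1-C5 distance of 1.40 Å at the saddle. The optimised product has C7-C1 of length 1.51 Å at the end of the path and a C1-C5 distance of 1.50 Å at the path's end.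

What of the new bond itself? The product carries C1-C2 of length 1.53 Å at the path's end. The saddle point has C1-C2 at 2.19 Å at the saddle. The forecast of 2.30 Å for C1-C2 came out 0.11 Å too long. The potential imitates ωB97M-V/def2-TZVPD. To agree with DFT on steps of this kind, the energy of the separated reactants was raised by four tenths of a kcal/mol.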